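`COc1ccccc1[C:4](/[CH:9]=[CH:1]\[CH:6]=[CH2:2])=[O:8]`

Which bonds have to be made and broken, from C2 to O8 and along the chain between them, in `COc1ccccc1[C:4](/[CH:9]=[CH:1]\[CH:6]=[CH2:2])=[O:8]>>COc1ccccc1[C:4]1=[CH:9][CH:1]=[CH:6][CH2:2][O:8]1`?

The step drawn here, read from left to right, is a 6 pi electrocyclic ring closure.

What stands on the left? A ketone: O8 is doubly bonded to C4, and C4 carries a benzene ring with a methoxy group on the ring carbon next to the point of attachment. The other substituent on C4 is an open chain of four carbons, C9, C1, C6 and C2, with double bonds at C1-C9 and C2-C6. C2 is the methylene end of that chain. As drawn, C4 and C6 stand on the same side of the C1-C9 double bond.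

What stands on the right? A six-membered ring of five carbons and one oxygen, O8, with the methoxy-bearing benzene ring as its substituent at C4.

Which bonds are new and which are gone? C2-O8 is the new bond, and it closes the ring. No bond breaks outright. C4-O8 drops to a single bond, C1-C9 drops to a single bond, and C2-C6 drops to a single bond. C9-C4 rises to a double bond, and C6-C1 rises to a double bond.

What sits on the chain atoms? C2 bears two hydrogens, and C9, C1 and C6 bear one hydrogen each.

Both reaction energies are differences between the reactant and the product, each at its lowest located minimum, product side less reactant side; everything here is at B3LYP-D3(BJ)/def2-SVP in the gas phase, the geometries and harmonic frequencies too; the class is one in which one molecule becomes another; each species counts as an ideal gas at 1 atm, 298.15 K. A correction of +2.8 kcal/mol leads from this step's reaction energy of -0.9 kcal/mol in electronic energy to 1.9 kcal/mol in free energy. +2.0 kcal/mol is the entropy term by itself: with the count of molecules unchanged, translation carries over and rotation nearly so; the rest of the correction, +0.8 kcal/mol, is zero-point energy and thermal enthalpy. Leaving the class aside and counting all 14,077 computed steps in which one molecule becomes another, none larger than 26 non-hydrogen atoms, the middle one of the corrections is 0.0 kcal/mol; four in five stay between -1.7 kcal/mol and +2.8 kcal/mol; a step of an unknown class can go by its electronic reaction energy alone, give or take 2.8 kcal/mol. Set apart as this class, 178 counted steps show a median correction of +3.2 kcal/mol, with +2.7 kcal/mol to +3.6 kcal/mol for four in five; this step lies inside that range. On a further step of the class the estimate of the reaction energy in free energy is its electronic reaction energy plus 3.2 kcal/mol, give or take 0.5 kcal/mol, that range's farthest reach from its median; what the margin covers is the correction's spread, not the error of a reaction energy. This step by the coarser rule: -0.9 kcal/mol unchanged, against 1.9 kcal/mol from the calculation, a gap of 2.8 kcal/mol, inside that rule's margin of 2.8 kcal/mol. With the class known, -0.9 kcal/mol plus 3.2 kcal/mol comes to 2.3 kcal/mol, which leaves 0.4 kcal/mol to the computed 1.9 kcal/mol, inside the class's margin of 0.5 kcal/mol; of the two the class's rule lands nearer.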